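Student: How does this sulfonium ylide come apart, and how high is the climb?

Tutor: Let us take it atom by atom, and begin at the reactant end of the path, with the labelled structure `C[CH:7]([CH3:2])[S@+:3](C)[CH-:1]c1ccc(C#N)cc1`. Read it from the sulfur outward. S3 carries a positive formal charge and has three carbons on it: a plain methyl group, C7 and C1. C1 carries the negative formal charge, one hydrogen and a benzene ring with a cyano group at the para position. C7 is the middle carbon of an isopropyl group. One of its two methyl groups is labelled C2, and H2 is one of the hydrogens on C2. C1 and H2 are therefore linked through S3, C7 and C2.

Drawn in full, the reaction is `C[CH:7]([CH3:2])[S@+:3](C)[CH-:1]c1ccc(C#N)cc1>>C[CH:7]=[CH2:2].C[S:3][CH2:1]c1ccc(C#N)cc1`. As drawn, from left to right, this step is an alpha',beta elimination of a free sulfonium ylide over five centres, the ylide carbon taking the beta hydrogen, giving an alkene and a sulfide.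

Now read the changes off the two sides. H2 starts on C2 and ends on C1, so H2-C1 forms and H2-C2 breaks. C7-S3 breaks as well, and C2-C7 rises to a double bond, which gives the alkene `C=CC`. S3 keeps its methyl group and stays joined to C1, and that gives the sulfide `CSCc1ccc(C#N)cc1`. What remains open is how these changes are spaced along the path and what they cost.

Two conventions apply from here on: energies are given in electronic energy at B3LYP-D3(BJ)/def2-SVP in the gas phase and a barrier is counted from the minimum at the reactant end of the path, unless something else is named, and charges are IAO charges and bond orders are Wiberg bond orders in the IAO basis.

Now look at H2, between C2 and C1, and at C7-S3: the point at 49% of the stretch of the path in which the bonds change has an electronic energy at B3LYP-D3(BJ)/def2-SVP in the gas phase of 11.9 kcal/mol above the minimum at the reactant end of the path, with 1.89 Å for H2-C1 (bond order 0.13), 1.15 Å for H2-C2 (0.81), 2.43 Å for C7-S3 (0.43).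

Where does the transition state lie? The transition state is reached at 62% of the stretch of the path in which the bonds change, and judged by how far the bond changes have come, the transition state is early. The climb to it comes out as a barrier of 13.3 kcal/mol in electronic energy above the minimum at the reactant end of the path at B3LYP-D3(BJ)/def2-SVP in the gas phase. Beside it stands a barrier of 23.9 kcal/mol in electronic energy above the minimum at the reactant end of the path at ωB97M-V/def2-TZVP//B3LYP-D3(BJ)/def2-SVP in the gas phase.

Do H2-C2 and H2-C1 change together or one after the other? Along the path H2-C2 and H2-C1 change together. For H2, H2-C2 has made half of its change by 67% of the stretch of the path in which the bonds change, and H2-C1 has made half of its change by 68% of that stretch.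

And C7-S3, the other bond that breaks? C7-S3 has made half of its change by 53% of that stretch. At the transition state, C7-S3 is further along than H2-C2. Along the path the bonds change in one stage.

Now take the other side of the barrier, and look again at H2 and C7-S3: the point at 99% of the stretch of the path in which the bonds change has an electronic energy at B3LYP-D3(BJ)/def2-SVP in the gas phase of 13.1 kcal/mol below the minimum at the reactant end of the path, with 1.11 Å for H2-C1 (bond order 0.89), 2.07 Å for H2-C2 (0.04), 2.82 Å for C7-S3 (0.05). From the point at 99% of that stretch the energy has 9.8 kcal/mol yet to fall to the minimum at the product end of the path. For the step as drawn, the calculation finds a reaction energy that comes to -22.9 kcal/mol in electronic energy between the minima at the two ends of the path at B3LYP-D3(BJ)/def2-SVP in the gas phase.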